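Begin at the reactant end of the path, before any bond has started to change, and take the reaction as it is drawn: `O=[C:11]1[O:3][C@@H:8]2[CH:1]=[CH:4][C@@:9]1(Cl)[CH:5]=[C:10]2Br>>O=[C:11]=[O:3].Cl[c:9]1[cH:4][cH:1][cH:8][c:10](Br)[cH:5]1`. As drawn, from left to right, this step is a retro-Diels-Alder loss of carbon dioxide from the bicyclic adduct of a 2-pyrone and an alkyne.

What do you have in front of you at this end? The reactant is one molecule, `O=[C:11]1[O:3][C@@H:8]2[CH:1]=[CH:4][C@@:9]1(Cl)[CH:5]=[C:10]2Br`, and its frame is easiest to read from its two bridgehead carbons, C8 and C9. Three bridges of two atoms each join them. One bridge holds C1 and C4, another holds C10 and C5, and the remaining one holds O3 and C11. Walk round any two of these bridges and you count a ring of six atoms. C4-C1 is drawn as a double bond, and so is C5-C10. The bridge through O3 and C11 is a cyclic ester group: O3 is bonded to C8, C11 is bonded to C9, and C11 also carries the carbonyl oxygen.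

What stands on the reacting atoms? C9 carries chlorine and no hydrogen. C8 carries one hydrogen. C10, the neighbour of C8, carries bromine. C5, which lies between C9 and C10, carries a hydrogen, and C1 and C4 carry one each.

Which bonds have to go? Two bonds break, C9-C11 and C8-O3, and you will find no bond drawn as new between atoms that were apart. With both broken, C11 and O3 leave with the carbonyl oxygen as `O=[C:11]=[O:3]`, and O3-C11 rises to a double bond.

And what stays behind? You are left with `Cl[c:9]1[cH:4][cH:1][cH:8][c:10](Br)[cH:5]1`, where C9, C4, C1, C8, C10 and C5 make up a benzene ring. Chlorine stays on C9 and bromine on C10, with C5 between them, and hydrogen stands on C4, C1, C8 and C5. C9-C4, C9-C5, C1-C8 and C8-C10 are drawn single in the reactant, and each gains double-bond character in that ring. C4-C1 and C5-C10 start as drawn double bonds and end as bonds of the benzene ring.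

Now you can ask the question of this path: how far have C9-C11 and C8-O3 come at the saddle point, and where does that place this step among its like?

Energies are electronic, at B3LYP-D3(BJ)/def2-SVP in the gas phase, counted from the minimum at the reactant end of the path; how far a bond has come means the share made of its change in Wiberg bond order between the path's two ends. 14.6 kcal/mol is the barrier, -57.8 kcal/mol the reaction energy. The saddle point in numbers: C9-C11 1.84 Å (bond order 0.56) and C8-O3 1.86 Å (bond order 0.49). There the two breaking bonds have come 41% of their way on the mean; in its class, 372 steps computed alike, the median is 39% and eight of ten lie between 36% and 41%: this step lies at the upper edge of that span, within a point of its end. Up to a reaction energy of -53.4 kcal/mol, their median, these steps make up the more downhill half, with saddle points at a median of 39%; the other half at 39%: within a point of each other: in this class the two halves do not part; this step is of the more downhill half. Its class beside two others computed alike, in the order of their median reaction energies; each gives that median and the median of how far the bonds have come at the saddle points: this step's class, 372 steps: -53.4 kcal/mol, 39%; a [3,3]-sigmatropic rearrangement of an allylic cyanate or thiocyanate to an isocyanate or isothiocyanate, 168 steps: -29.7 kcal/mol, 38%; a four-centre elimination of a hydrogen halide, 60 steps: +14.1 kcal/mol, 50%. Over the steps of this step's class the bond in C9-C11's place is the further along at the saddle point in 0 of every 100, the one in C8-O3's place in 83; in 17 the two are level or no call can be made; for this step no call can be made. Eight of ten or more of the steps of this step's class keep within 3 points of its median; allow for as much on a next step of the class.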